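The ring of five reacting atoms at the saddle point, the ring in which the bonds change, is built from the three atoms of one molecule and the two alkyne carbons of the other, as this reaction draws them: `[N-:9]=[N+:5]=[O:8].c1ccc(CC[C:3]#[CH:7])cc1>>c1ccc(CC[c:3]2[n:9][n:5][o:8][cH:7]2)cc1`. The step drawn here, read from left to right, is a 1,3-dipolar cycloaddition of nitrous oxide to an alkyne. Nitrous oxide is an open chain of three atoms with N5 in the middle, joined by double bonds to N9 and to O8. N5 carries a positive formal charge, N9 a negative one, and O8 none. The alkyne is a terminal one: C7 carries a hydrogen, and C3 carries a two-carbon chain that ends in a phenyl ring. O8-C7 forms at the hydrogen-bearing end of the alkyne, and N9-C3 forms at the end with the chain. C7-C3 is drawn as a triple bond in the alkyne and as a ring bond in the product. N5-N9 and O8-N5 are drawn as double bonds in the open chain and as ring bonds in the product. The product has a new five-membered ring, in which C7 bears O8 and its hydrogen, and C3 bears N9 and the chain. In this class two molecules meet at the saddle point; its barriers here are measured from the separated molecules, at B3LYP-D3(BJ)/def2-SVP, on that level's own geometries and harmonic frequencies, each gas ideal at 1 atm, 298.15 K. A free energy of activation holds more than the electronic barrier: the changes in zero-point energy and thermal enthalpy, and the entropy change times minus the temperature. In free energy the barrier of this step reads 34.9 kcal/mol, in electronic energy 23.3 kcal/mol: they differ by the correction, +11.6 kcal/mol. Taken alone the entropy term amounts to +11.5 kcal/mol; joining two freely moving molecules into one unit at the saddle point trades translation and rotation for vibration. Four in five corrections among 119 counted steps of this class fall between +10.5 kcal/mol and +12.3 kcal/mol; the median is +11.0 kcal/mol; the step told here lies inside that range. Expect a further step's barrier in free energy to be its electronic barrier plus 11.0 kcal/mol, with a margin of 1.3 kcal/mol, as in at least four of five counted steps of the class. Tried on this step: 23.3 kcal/mol and 11.0 kcal/mol add up to 34.3 kcal/mol; the calculation gives 34.9 kcal/mol: 0.6 kcal/mol off, inside the margin.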